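Let us start with what is drawn. The dipole `C=CC[N+:8](=[CH2:3])[O-:5]` carries an allyl group on N8, an unsubstituted methylene at C3 and a formally negative O5 next to the formally positive N8. Its partner `C=CC[CH:7]=[CH2:1]` has a terminal methylene, C1, and an inner carbon, C7, which bears an allyl group. In the product `C=CC[C@H:7]1[CH2:1][CH2:3][N:8](CC=C)[O:5]1` two new bonds stand: C3-C1 forms and O5-C7 forms, so a five-membered ring closes. C3-N8 drops to a single bond, and C1-C7 drops to a single bond as well. The reacting atoms form a ring of five at the exo saddle point.

How high would one put the climb from the drawings alone? The forecaster reasoned that the allyl group on C7 would act as a plain alkyl group. It thought that neither partner would be strongly activated. It expected the cost of giving up the two pi systems to be offset in part by orbital overlap. For the reaction energy, the forecaster reasoned that two pi bonds would be traded for two sigma bonds, and it thought that one of these would be rather weak.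

Now we need a convention: what follows is electronic energy at ωB97M-V/def2-TZVP on geometries from B3LYP-D3(BJ)/def2-SVP in the gas phase wherever nothing else is named, with each barrier counted from the separated molecules. In that convention we write on the board a 10.7 kcal/mol barrier in electronic energy above the separated molecules at ωB97M-V/def2-TZVP//B3LYP-D3(BJ)/def2-SVP in the gas phase. On the height of the saddle point, the blind forecast of 14.0 kcal/mol for the barrier in electronic energy above the separated molecules at ωB97M-V/def2-TZVP//B3LYP-D3(BJ)/def2-SVP in the gas phase came out 3.3 kcal/mol too high. The blind forecast of -36.0 kcal/mol for the reaction energy in electronic energy between the separate, relaxed molecules of the two sides at ωB97M-V/def2-TZVP//B3LYP-D3(BJ)/def2-SVP in the gas phase came out 1.8 kcal/mol too high, which counts as a hit.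

Next we walk through the kinds of energy. Zero-point energy is the vibrational energy that a molecule keeps even in its lowest vibrational state. With it we get a 12.1 kcal/mol barrier in electronic energy with zero-point energy above the separated molecules at ωB97M-V/def2-TZVP//B3LYP-D3(BJ)/def2-SVP in the gas phase. The enthalpy column shows an 11.5 kcal/mol barrier in enthalpy above the separated molecules at ωB97M-V/def2-TZVP//B3LYP-D3(BJ)/def2-SVP in the gas phase. Then comes a 24.1 kcal/mol barrier in free energy (harmonic, 1 atm) above the separated molecules at ωB97M-V/def2-TZVP//B3LYP-D3(BJ)/def2-SVP in the gas phase. Treating the low modes differently, we have a 25.0 kcal/mol barrier in free energy (low modes after Grimme, 1 atm) above the separated molecules at ωB97M-V/def2-TZVP//B3LYP-D3(BJ)/def2-SVP in the gas phase. Changing the standard state too, we arrive at a 23.1 kcal/mol barrier in free energy (low modes after Grimme, 1 M) above the separated molecules at ωB97M-V/def2-TZVP//B3LYP-D3(BJ)/def2-SVP in the gas phase.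

We keep the geometries and swap the level: the barrier in electronic energy above the separated molecules in the gas phase, always with the saddle point and the minima on both sides as optimised at B3LYP-D3(BJ)/def2-SVP, comes to 5.5 kcal/mol at B3LYP-D3(BJ)/def2-SVP, 12.2 kcal/mol at B3LYP/6-31G(d), 10.1 kcal/mol at B3LYP-D3(BJ)/def2-TZVP, 7.8 kcal/mol at ωB97X-D/def2-SVP and 10.7 kcal/mol at ωB97M-V/def2-TZVP. As for the medium, going from the gas phase to the SMD (solvation model based on density) continuum model of toluene at B3LYP-D3(BJ)/def2-SVP, in electronic energy, raises the barrier, counted from the separated molecules, by 1.1 kcal/mol. For the other solvent, going from the gas phase to the SMD (solvation model based on density) continuum model of acetonitrile at B3LYP-D3(BJ)/def2-SVP, in electronic energy, raises the barrier, counted from the separated molecules, by 1.8 kcal/mol.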